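Which bonds have to be made and broken, and between which labelled atoms, in `[CH:8]#[N+:4][O-:7].CO/[CH:6]=[CH:3]/[N+](=O)[O-]>>CO[C@@H:6]1[CH:8]=[N:4][O:7][C@H:3]1[N+](=O)[O-]`?

The step drawn here, read from left to right, is a 1,3-dipolar cycloaddition of a nitrile oxide to an alkene.

Two bonds form: C8-C6 and O7-C3. No bond breaks.

What does each molecule bring to those bonds? `[CH:8]#[N+:4][O-:7]` is the nitrile oxide. C8 carries one hydrogen and a triple bond to N4; N4 bears the positive formal charge, and O7, bonded to N4, bears the negative one. `CO/[CH:6]=[CH:3]/[N+](=O)[O-]` is the alkene. C6 carries a methoxy group and C3 a nitro group, each beside one hydrogen, and the two groups are drawn trans across the C6-C3 double bond.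

What becomes of the multiple bonds? C6-C3 drops to a single bond. C8-N4, drawn triple in the nitrile oxide, is drawn double in the product, and N4 and O7 carry no formal charge there.

What is the product? `CO[C@@H:6]1[CH:8]=[N:4][O:7][C@H:3]1[N+](=O)[O-]` is a five-membered ring of C6, C8, N4, O7 and C3, with C6 and C3 drawn as stereocentres.

The barriers told here are electronic energies, all at B3LYP-D3(BJ)/def2-SVP; a solvent model enters by single points alone, on the geometries optimised in the gas phase; every barrier is taken from the separated molecules. This step has a barrier of 15.1 kcal/mol in the gas phase and one of 16.2 kcal/mol in a conductor-like polarizable continuum model of toluene: a change of +1.1 kcal/mol. Among the steps counted for the class, 1,540 in all, the median of the shifts is +0.9 kcal/mol, and +0.5 kcal/mol to +1.5 kcal/mol is the span of eight in ten; this step, itself counted, lies within that span. For a further step that belongs to this class, the barrier in the gas phase plus 0.9 kcal/mol serves as the estimate of the one in the conductor-like model of toluene; the margin on that is 0.6 kcal/mol (so far does the span reach from its median); the margin speaks of the shift alone and leaves open whether the continuum model is right; the margin of this class is larger than half of its median shift (0.6 kcal/mol against 0.9 kcal/mol): in eight of ten counted steps the barrier shifts the same way, by +0.5 kcal/mol at one end and +1.5 kcal/mol at the other. Worked through for this step, 15.1 kcal/mol plus 0.9 kcal/mol equals 16.0 kcal/mol, beside 16.2 kcal/mol computed in the conductor-like model of toluene, and that leaves 0.2 kcal/mol, inside the margin; the barrier in the gas phase, left as it is, lies 1.1 kcal/mol from the value computed in the conductor-like model of toluene.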